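Begin at the reactant end of the path, with the molecule at its minimum: `COC(=O)[C:3]1=[C:8](C(OC)OC)[CH2:7][S:1](=O)(=O)[CH2:6]1`. What can be trusted from the drawing alone? The ring has five atoms, one sulfur and four carbons. S1 carries two oxygens and is bonded to the methylene carbons C7 and C6. C8-C3 is the double bond of the ring. The dimethoxymethyl group stands on C8, and the ester group stands on C3.

The step as drawn is `COC(=O)[C:3]1=[C:8](C(OC)OC)[CH2:7][S:1](=O)(=O)[CH2:6]1>>COC(=O)[C:3]([C:8](C(OC)OC)=[CH2:7])=[CH2:6].O=[S:1]=O`. The step drawn here, read from left to right, is a cheletropic loss of sulfur dioxide from a 3-sulfolene to a diene.

What has to happen can be read by setting the two sides against each other. C7-S1 and C6-S1 break, and S1 leaves with its two oxygens as `O=S=O`. The carbon chain stays behind as `[CH2:6]=[C:3]([C:8](=[CH2:7])C(OC)OC)C(=O)OC`. In that chain, C7-C8 rises to a double bond, C3-C6 rises to a double bond, and C8-C3 drops to a single bond. Nothing joins two atoms that were apart in the ring.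

The drawing settles that much and stops there. C7 is bonded to C8 and C6 to C3, so the two bonds to sulfur have different neighbours. Whether that difference shows in the way they break has to be asked, and the structures give no answer. So the open questions are these. How high is the top of the path? Where along the path does the transition state lie? And do C7-S1 and C6-S1 change together, or one after the other?

Any answer needs its terms fixed. Energies are given in electronic energy at B3LYP-D3(BJ)/def2-SVP in the gas phase, unless something else is named, and a barrier is counted from the minimum at the reactant end of the path. The bond orders are of Wiberg's kind, in the IAO basis.

On the climb, the things to look at are the two distances from sulfur to carbon and the bond orders that go with them. 26% into the stretch of the path in which the bonds change, the electronic energy at B3LYP-D3(BJ)/def2-SVP in the gas phase stands at 15.5 kcal/mol above the minimum at the reactant end of the path; C7-S1 is 2.13 Å long (bond order 0.52), C6-S1 is 2.13 Å long (0.53).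

Next comes the top of the path. How high is it, and does a second level of theory give the same height? The climb comes out as a 19.4 kcal/mol barrier in electronic energy above the minimum at the reactant end of the path at B3LYP-D3(BJ)/def2-SVP in the gas phase, and beside it stands a 33.3 kcal/mol barrier in electronic energy above the minimum at the reactant end of the path at ωB97M-V/def2-TZVP//B3LYP-D3(BJ)/def2-SVP in the gas phase. As for its place, the transition state comes at 41% of the stretch of the path in which the bonds change. Judged by how far the bond changes have come, the transition state is central.

Now the question left over from the drawing: does the difference between the neighbours of the two bonds show in their timing? A single point cannot answer that, so the whole stretch has to be consulted. C7-S1 reaches half of its change at 38% of the stretch of the path in which the bonds change, and C6-S1 reaches half of its change at 39% of that stretch. C7-S1 and C6-S1 are about equally far along at the transition state. Along the path C7-S1 and C6-S1 change together.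

Past the top, there remain two things to check: what is left of the two bonds to sulfur, and where the energy stands. 97% into the stretch of the path in which the bonds change, the electronic energy at B3LYP-D3(BJ)/def2-SVP in the gas phase stands at 7.0 kcal/mol above the minimum at the reactant end of the path; C7-S1 is 2.97 Å long (bond order 0.04), C6-S1 is 2.96 Å long (0.04). At 97% of that stretch the path is not yet at its end: the energy there lies 13.3 kcal/mol above the minimum at the product end of the path. Next comes a reaction energy in electronic energy between the minima at the two ends of the path at B3LYP-D3(BJ)/def2-SVP in the gas phase that comes to -6.3 kcal/mol. Oxidised sulfur needs a larger basis than def2-SVP. B3LYP-D3(BJ)/def2-SVP puts this step's reaction energy too low: on the same geometries ωB97M-V/def2-TZVP gives +6.9 kcal/mol. In electronic energy the step is therefore uphill, not downhill.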